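In `C=CC[N+:7](=[CH2:8])[O-:6]` the carbon C8 is an unsubstituted methylene end, doubly bonded to N7. N7 bears a formal positive charge and an allyl group, and its neighbour O6 bears the formal negative charge. In `NC(=O)[CH:2]=[CH2:3]` the double bond C3-C2 has a methylene end at C3, while C2 carries the primary amide group. The product `C=CC[N:7]1[CH2:8][CH2:3][C@@H:2](C(N)=O)[O:6]1` shows what has to happen. C8-C3 forms and O6-C2 forms, so the three atoms C8, N7 and O6 are joined across the two alkene carbons. C8-N7 drops to a single bond, and C3-C2 drops to a single bond as well. The oxygen ends up on the carbon that holds the amide group, and the two methylene ends are linked to each other. The allyl group on N7 has a double bond of its own, which appears unchanged in the product.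

At the saddle point the reacting atoms form a ring of five atoms, and its shape is exo, with the amide carbonyl group s-cis to the reacting double bond C3-C2. This structure and the minima on both sides of it were optimised at B3LYP-D3(BJ)/def2-SVP in the gas phase. Every other level enters as a single-point energy on these same structures. How high is the barrier at the level of the geometries, and what does each further level give for it? A convention comes before any energy: unless something else is named, an energy here is an electronic energy at B3LYP-D3(BJ)/def2-SVP in the gas phase, and a barrier is counted from the separated molecules. With that settled, on the geometries optimised at B3LYP-D3(BJ)/def2-SVP, the saddle point's and those of the minima on both sides, the barrier in electronic energy above the separated molecules in the gas phase comes to 0.7 kcal/mol at B3LYP-D3(BJ)/def2-SVP, 2.1 kcal/mol at M06-2X/6-31G(d), 7.2 kcal/mol at M06-2X/def2-TZVP and 6.1 kcal/mol at ωB97X-D/6-311+G(d,p).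

What does each level give for the energy of the whole step? For ring closure, the level of the geometries yields a reaction energy in electronic energy between the separate, relaxed molecules of the two sides at B3LYP-D3(BJ)/def2-SVP in the gas phase that comes to -36.0 kcal/mol. The next level has a reaction energy in electronic energy between the separate, relaxed molecules of the two sides at M06-2X/6-31G(d)//B3LYP-D3(BJ)/def2-SVP in the gas phase that comes to -46.7 kcal/mol. The third level returns a reaction energy in electronic energy between the separate, relaxed molecules of the two sides at M06-2X/def2-TZVP//B3LYP-D3(BJ)/def2-SVP in the gas phase that comes to -38.1 kcal/mol. The fourth level completes the series with a reaction energy in electronic energy between the separate, relaxed molecules of the two sides at ωB97X-D/6-311+G(d,p)//B3LYP-D3(BJ)/def2-SVP in the gas phase that comes to -37.3 kcal/mol.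

How does each barrier stand against the one at the level of the geometries? The differences are taken in the same order of levels. In electronic energy in the gas phase, the change from B3LYP-D3(BJ)/def2-SVP to M06-2X/6-31G(d)//B3LYP-D3(BJ)/def2-SVP raises the barrier, counted from the separated molecules, by 1.5 kcal/mol. In electronic energy in the gas phase, the change from B3LYP-D3(BJ)/def2-SVP to M06-2X/def2-TZVP//B3LYP-D3(BJ)/def2-SVP raises the barrier, counted from the separated molecules, by 6.5 kcal/mol. In electronic energy in the gas phase, the change from B3LYP-D3(BJ)/def2-SVP to ωB97X-D/6-311+G(d,p)//B3LYP-D3(BJ)/def2-SVP raises the barrier, counted from the separated molecules, by 5.4 kcal/mol.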